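`CCOC(=O)/[CH:8]=[CH:9]\[CH2:6][N:3]=[N+:2]=[N-:5]>>CCOC(=O)[C@@H:8]([CH:9]=[CH2:6])[N:5]=[N+:2]=[N-:3]`

`CC(C)(C)/[CH:8]=[CH:9]\[CH2:6][N:3]=[N+:2]=[N-:5]>>CC(C)(C)[C@H:8]([CH:9]=[CH2:6])[N:5]=[N+:2]=[N-:3]`

The two reactions drawn here belong to one class: read from left to right, each is a [3,3]-sigmatropic shift of an allylic azide (Winstein rearrangement).

Both reactions share one reacting skeleton: an azide group joined through N3 to the methylene carbon C6, which is bonded to C9 of the double bond C9-C8. The azide chain runs N3, N2, N5, with N5 as its free terminal nitrogen, and the two substituents on the double bond stand cis as drawn. In the single step drawn for each reaction, a new bond N5-C8 forms and N3-C6 breaks; C6-C9 rises to a double bond and C9-C8 drops to a single bond. The azide group thereby moves its point of attachment from C6 to C8, through its other terminal nitrogen, and N3 becomes the free end. The one group that is changed stands on C8, an atom that gains a bond in this step: the ethoxycarbonyl member carries there an ester group joined through its carbonyl carbon, and the tert-butyl member carries a quaternary carbon bearing three methyl groups. Each product is again an allylic azide, and its C8 is a stereocentre bearing a hydrogen atom, the azide group, the vinyl group made up of C9 and C6, and the varied group.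

The zero of both barriers is the reactant at its lowest located minimum; a gap is called only where it is larger than 1.0 kcal/mol; every barrier below is computed at B3LYP-D3(BJ)/def2-SVP in the gas phase; one set of geometries, from B3LYP-D3(BJ)/def2-SVP, serves both kinds of energy, and the harmonic frequencies come from there too; 298.15 K and 1 atm, ideal gas, are the conditions of the free energies.

The ethoxycarbonyl member comes to a barrier of 26.7 kcal/mol in electronic energy, the tert-butyl member to one of 24.3 kcal/mol, a gap of 2.4 kcal/mol with the tert-butyl member as the lower.

In free energy one finds a barrier of 26.3 kcal/mol for the ethoxycarbonyl member and of 24.2 kcal/mol for the tert-butyl member: the two lie 2.1 kcal/mol apart, and the tert-butyl member has the lower barrier.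

The ethoxycarbonyl member's barrier moves by -0.4 kcal/mol from electronic energy to free energy, the tert-butyl member's by -0.1 kcal/mol: the gap (the tert-butyl member's barrier less the ethoxycarbonyl member's) goes from -2.4 kcal/mol to -2.1 kcal/mol and so moves by 0.3 kcal/mol.

Across 106 counted pairs of 82 reactions in this class, the sizes of the moves have these medians: 0.1 kcal/mol for a barrier, 0.3 kcal/mol for a gap; for eight of ten gaps the move is 0.6 kcal/mol or less; of the 92 pairs whose gap is called in electronic energy, the order in free energy is the same in 87, the reverse in none and too close to call in 5; the count takes in this pair too.

Should a further pair of this class come up, the gap in electronic energy stands for the gap in free energy, give or take 0.6 kcal/mol in eight cases of ten; the barriers themselves move no further in this class: 0.1 kcal/mol in the median against 0.3 kcal/mol; what is counted is what the change of the kind of energy does to a pair's gap, not the error of the harmonic treatment.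

The gap of this pair moves by 0.3 kcal/mol, which lies within the 0.6 kcal/mol that covers eight cases of ten; the order of the two holds, with the tert-butyl member the lower in electronic energy as in free energy.

How often such an estimate holds was counted on some computed cases of the class; for further cases it may hold less often.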